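The groups on and next to the reacting atoms can be read straight off the drawing: `C[c:6]1[cH:2][cH:7]c(=O)o[cH:9]1.C[C:8]#[C:1]C=O>>C[C:6]1=[CH:2][C@@H:7]2C(=O)O[C@H:9]1[C:8](C)=[C:1]2C=O`. As drawn, from left to right, this step is a Diels-Alder reaction of a 2-pyrone with an alkyne. The pyrone `C[c:6]1[cH:2][cH:7]c(=O)o[cH:9]1` is a ring holding an oxygen atom and a carbonyl group, with a methyl group on C6. Each of C7 and C9 carries one hydrogen. Right beside C7 sits the ring carbonyl group; right beside C9 sits the ring oxygen, and the methyl group stands on the neighbouring C6. The alkyne `C[C:8]#[C:1]C=O` has its triple bond between C1 and C8, with an aldehyde group on C1 and a methyl group on C8. The product `C[C:6]1=[CH:2][C@@H:7]2C(=O)O[C@H:9]1[C:8](C)=[C:1]2C=O` is a single molecule, a bridged bicycle with C7 and C9 as its bridgeheads. The three bridges between them are C2 and C6, C1 and C8, and the ester carbon with its oxygen. C7-C1 forms and C9-C8 forms, the two new bonds on the product side. No bond between two atoms is lost. C1-C8 drops to a double bond. C7-C2 and C6-C9 each drop to a single bond, and C2-C6 rises to a double bond. C7 and C9 each end with four single bonds, and both are drawn as stereocentres. A single level serves throughout, B3LYP-D3(BJ)/def2-SVP in the gas phase, for geometries and harmonic frequencies too; both reaction energies are differences between the separate, relaxed molecules of the two sides, product side less reactant side; in this class two molecules become one. The correction of this step is +4.3 kcal/mol: its reaction energy is -41.8 kcal/mol in electronic energy and -37.5 kcal/mol with zero-point energy. The correction is a change in zero-point energy, the energy that every vibration keeps even at absolute zero: two molecules end as one, so free motion has turned into further vibrations, and the product side holds more zero-point energy. Over 22,029 computed steps of every class in which two molecules become one (up to 28 non-hydrogen atoms), the median correction is +4.5 kcal/mol, four in five from +3.4 kcal/mol to +5.6 kcal/mol; so a step of no known class is estimated by its electronic reaction energy plus 4.5 kcal/mol, with 1.1 kcal/mol as the margin. That count is mostly of cycloadditions, though, and a whole class of any kind can lie outside its margin. In this one class 389 steps are counted: median correction +4.1 kcal/mol, four fifths of them between +3.7 kcal/mol and +4.6 kcal/mol; the step told here stands inside that range. With the class known, add 4.1 kcal/mol to a further step's electronic reaction energy to get the one with zero-point energy, with a margin of 0.5 kcal/mol (how far that range reaches from its median); such a margin covers the correction alone and says nothing of how accurate either reaction energy is. The coarser rule, worked on this step, gives -37.3 kcal/mol where the calculation has -37.5 kcal/mol: 0.2 kcal/mol apart, inside the coarser rule's margin of 1.1 kcal/mol. Worked with the class's median, -41.8 kcal/mol plus 4.1 kcal/mol comes to -37.7 kcal/mol, 0.2 kcal/mol from the computed -37.5 kcal/mol, inside the class's margin of 0.5 kcal/mol; here the two rules come equally near.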